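What could the forecaster see, and what lay beyond its sight? It had the structures, the bonds that change, the level, the medium and the question, and it had no number from the calculation. The reaction as drawn is `C[n:7]1[n:2][n:5][c:4](-c2ccccc2-c2cccc(F)c2)[n:6]1>>C[N-:7][N+:6]#[C:4]c1ccccc1-c1cccc(F)c1.[N:2]#[N:5]`. The step drawn here, read from left to right, is a loss of dinitrogen from a 2,5-disubstituted tetrazole to a nitrile imine.

What can anyone read off this drawing? The reactant holds a five-membered ring of four nitrogens and one carbon. In that ring N7 is bonded to N2 and N6, and C4 is bonded to N5 and N6. N7 carries the methyl group, and C4 carries the biaryl group, whose far ring bears a fluorine. Two bonds break: C4-N5 and N7-N2. N2 and N5 leave as dinitrogen. N7, N6 and C4 stay joined as the nitrile imine, drawn with a triple bond between N6 and C4, a positive formal charge on N6 and a negative formal charge on N7. The drawing leaves three things open: the height of the barrier, the lengths of the two breaking bonds at the transition state, and the place of that transition state along the path.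

The forecaster reasoned that the cost would come from the destruction of an aromatic ring and from two strong sigma bonds being stretched before the new pi bonds had developed. It expected the biaryl group on C4 to help through conjugation with the departing dipole. The forecaster inferred a figure for the barrier from these considerations. The forecaster reasoned that C4-N5 should be the more advanced bond because carbon would give up its bond readily as the triple bond to N6 built. N7-N2 was thought to trail a little, even with help from the emerging dinitrogen triple bond. The forecaster judged that a step somewhat uphill in electronic energy would have a central transition state.

What does the calculation say to each of these? Is there a single barrier to ask about at all? The path has a single stage, and its saddle point has a single imaginary frequency of 420i cm-1.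

How high is that saddle point? The level is ωB97M-V/def2-TZVP//B3LYP-D3(BJ)/def2-SVP in the gas phase and the energies are given in electronic energy, unless something else is named; a barrier is counted from the reactant at its lowest located minimum. The calculation gives a 50.5 kcal/mol barrier in electronic energy above the reactant at its lowest located minimum at ωB97M-V/def2-TZVP//B3LYP-D3(BJ)/def2-SVP in the gas phase. The blind forecast of 42.0 kcal/mol for the barrier in electronic energy above the reactant at its lowest located minimum at ωB97M-V/def2-TZVP//B3LYP-D3(BJ)/def2-SVP in the gas phase came out 8.5 kcal/mol too low.

What stands at the far end of the path? There the calculation has a 25.9 kcal/mol reaction energy in electronic energy between the separate, relaxed molecules of the two sides at ωB97M-V/def2-TZVP//B3LYP-D3(BJ)/def2-SVP in the gas phase.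

Now the transition state itself. The bond orders are of Wiberg's kind, in the IAO basis and the charges are IAO charges, at B3LYP-D3(BJ)/def2-SVP. Take the carbon-nitrogen bond that must break. The computed structures have C4-N5 measuring 1.36 Å at the reactant end of the path and C4-N5 measuring 1.81 Å at the transition state. The forecast of 2.15 Å for C4-N5 came out 0.34 Å too long.

Then the nitrogen-nitrogen bond. Here the optimised structures show N7-N2 measuring 1.33 Å at the reactant end of the path and N7-N2 measuring 2.14 Å at the transition state. The forecast of 1.95 Å for N7-N2 came out 0.19 Å too short.

Lengths leave the electrons unread, so what do the bond orders say? The saddle point carries a C4-N5 bond order of 0.53 and an N7-N2 bond order of 0.34. Beside these stand a C4-N6 bond order of 1.84 and an N2-N5 bond order of 2.50.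

Where does the charge go? For the atom that keeps the methyl group, the calculation has 0.15 e on N7 at the reactant end of the path and -0.16 e on N7 at the transition state. For a departing nitrogen it has -0.22 e on N5 at the reactant end of the path and -0.07 e on N5 at the transition state.

And the motion across the saddle point? Of the stretching of the two breaking bonds in the imaginary mode, C4-N5 makes up 80%.

What remains to be known is the place of the saddle point along the path. C4-N5 stands at 61% of its change in bond order at the transition state, and N7-N2 stands at 74% of its change in bond order. The blind forecast that C4-N5 would be the more advanced bond does not hold: N7-N2 is further along. On average the two breaking bonds stand at 68% of their change in bond order. As to the position of the saddle point, the blind forecast that the transition state would be central does not hold: the transition state is late.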